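`C[C:8]1=[CH:1]C[CH:3]=[CH:5]1.FC(F)(F)[CH:2]=[O:7]>>C[C:8]1=[CH:5][C@H:3]2C[C@@H:1]1[O:7][C@H:2]2C(F)(F)F`

`Cl[C:8]1=[CH:1]C[CH:3]=[CH:5]1.FC(F)(F)[CH:2]=[O:7]>>FC(F)(F)[C@H:2]1[C@@H:3]2C[C@@H:1]([C:8](Cl)=[CH:5]2)[O:7]1`

The two reactions drawn here belong to one class: read from left to right, each is a hetero-Diels-Alder reaction of a diene with a heterodienophile.

The heterodienophile is the same in the methyl member and the chloro member: trifluoroacetaldehyde, whose carbon C2 carries the trifluoromethyl group and a double bond to O7. The frame of the diene is shared as well. It is a cyclopentadiene, a five-membered carbon ring with double bonds at C8-C1 and C3-C5, a single bond at C5-C8, and an unlabelled methylene carbon linking C1 and C3. In both members, C3-C2 forms and C1-O7 forms, joining the two ends of the diene to the carbon and the oxygen of the heterodienophile. C2-O7 drops to a single bond, C3-C5 drops to a single bond, C8-C1 drops to a single bond, and C5-C8 rises to a double bond. No bond is drawn as breaking entirely. The one group that differs stands on C8: a methyl group in the methyl member, a chloro group in the chloro member. C8 is one of the diene's two inner carbons and gains no new bond of its own, but it is directly bonded to C1, which gains the bond to O7. Each product is bicyclic: a six-membered ring of C1, O7, C2, C3, C5 and C8, bridged across C1 and C3 by the methylene carbon.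

Two barriers that lie 1.0 kcal/mol or less apart count as too close to call; one set of geometries, from B3LYP-D3(BJ)/def2-SVP, serves both levels; the two barriers have the same kind of zero: the separated molecules; the numbers compared are electronic energies in the gas phase.

The methyl member comes to a barrier of 5.5 kcal/mol at B3LYP-D3(BJ)/def2-SVP, the chloro member to one of 8.1 kcal/mol: the two lie 2.6 kcal/mol apart, and the methyl member has the lower barrier.

At B3LYP-D3(BJ)/def2-TZVP the calculation gives 10.2 kcal/mol for the methyl member and 12.7 kcal/mol for the chloro member; between the two lies a gap of 2.5 kcal/mol, the methyl member being the lower.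

Between B3LYP-D3(BJ)/def2-SVP and B3LYP-D3(BJ)/def2-TZVP the two barriers move by +4.7 kcal/mol (the methyl member) and +4.6 kcal/mol (the chloro member); the chloro member's barrier less the methyl member's makes a gap of +2.6 kcal/mol before the change and of +2.5 kcal/mol after, a move of 0.1 kcal/mol.

For the 509 pairs counted in this class, which 516 reactions make up, the same change of level moves a barrier by 3.8 kcal/mol in the median and a pair's gap by 0.3 kcal/mol, sizes without sign; eight of ten gaps move by 0.9 kcal/mol or less; counted over the 357 pairs whose gap is called at B3LYP-D3(BJ)/def2-SVP: the same order at B3LYP-D3(BJ)/def2-TZVP in 334, the other order in 1, too close to call in 22; the count takes in this pair too.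

When a further pair of the class is taken up, what the gap is at B3LYP-D3(BJ)/def2-SVP serves as the estimate at B3LYP-D3(BJ)/def2-TZVP, and eight of ten stay within 0.9 kcal/mol of that; against a gap's 0.3 kcal/mol, a barrier's own median move is 3.8 kcal/mol: twice as much or more; how true either level is lies outside these numbers.

Worked on this pair: a move of 0.1 kcal/mol, within the allowance of 0.9 kcal/mol; and the order stands: the lower barrier is the methyl member's at B3LYP-D3(BJ)/def2-SVP and at B3LYP-D3(BJ)/def2-TZVP.

How often such an estimate holds was counted on some computed cases of the class; for further cases it may hold less often.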